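`CSc1ccc([N:5]=[N+:1]=[N-:7])cc1.[CH2:4]=[CH2:9]`

Start with what sits on the reacting atoms. N5 carries a benzene ring, and that ring has a thiomethyl group para to N5. N1 is the middle nitrogen and bears the formal positive charge. N7 is the end nitrogen, with nothing attached, and bears the formal negative charge. C4 and C9 are the two methylene ends of ethylene, with only hydrogens on them.

Now look at the step as drawn: `CSc1ccc([N:5]=[N+:1]=[N-:7])cc1.[CH2:4]=[CH2:9]>>CSc1ccc([N:5]2[N:1]=[N:7][CH2:9][CH2:4]2)cc1`. Two new bonds form, N5-C4 and N7-C9, and the new ring has five atoms: N5, N1, N7, C9 and C4. The step drawn here, read from left to right, is a 1,3-dipolar cycloaddition of an azide to an alkene.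

How high should the climb be? The forecaster reasoned that azides should add sluggishly to an unactivated alkene. It thought the thiomethyl group would ease the barrier slightly by donating through the ring into the azide. The forecaster expected a small extra cost from conjugation between ring and azide being partly lost. And what should the whole step release? The forecaster argued that two pi bonds would be traded for two new single bonds between nitrogen and carbon. It reasoned that the conjugation given up at the aryl group would temper the driving force. The forecaster judged the new ring to be rather unstable and ready to lose nitrogen.

Now for the numbers: unless the sentence names something else, read every energy as electronic energy at ωB97M-V/def2-TZVP on geometries from B3LYP-D3(BJ)/def2-SVP in the gas phase and every barrier as measured from the separated molecules. The climb to the saddle point comes out as a 19.1 kcal/mol barrier in electronic energy above the separated molecules at ωB97M-V/def2-TZVP//B3LYP-D3(BJ)/def2-SVP in the gas phase. The blind forecast of 21.0 kcal/mol for the barrier in electronic energy above the separated molecules at ωB97M-V/def2-TZVP//B3LYP-D3(BJ)/def2-SVP in the gas phase turned out 1.9 kcal/mol too high, which counts as a hit.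

What happens if you keep the geometries and change the level? One set of structures, the saddle point and the minima on both sides as optimised at B3LYP-D3(BJ)/def2-SVP, gives a barrier in electronic energy above the separated molecules in the gas phase of 13.2 kcal/mol at B3LYP-D3(BJ)/def2-SVP, 18.2 kcal/mol at M06-2X/6-311+G(d,p), 12.7 kcal/mol at PBE0-D3(BJ)/def2-SVP, 17.2 kcal/mol at ωB97X-D/def2-SVP and 19.1 kcal/mol at ωB97M-V/def2-TZVP. How far does each one sit from the level of the geometry? Take the comparisons one at a time. In electronic energy in the gas phase, the change from B3LYP-D3(BJ)/def2-SVP to M06-2X/6-311+G(d,p)//B3LYP-D3(BJ)/def2-SVP raises the barrier, counted from the separated molecules, by 5.0 kcal/mol. Next, in electronic energy in the gas phase, the change from B3LYP-D3(BJ)/def2-SVP to ωB97X-D/def2-SVP//B3LYP-D3(BJ)/def2-SVP raises the barrier, counted from the separated molecules, by 4.0 kcal/mol. The third comparison is this one: in electronic energy in the gas phase, the change from B3LYP-D3(BJ)/def2-SVP to PBE0-D3(BJ)/def2-SVP//B3LYP-D3(BJ)/def2-SVP moves the barrier, counted from the separated molecules, by 0.5 kcal/mol: the two values count as about the same.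

And the surrounding medium? Begin with one solvent and two continuum models. At B3LYP-D3(BJ)/def2-SVP, in electronic energy, a conductor-like polarizable continuum model of acetonitrile in place of the gas phase moves the barrier, counted from the separated molecules, by 0.7 kcal/mol: the two values count as about the same. With the second model, at B3LYP-D3(BJ)/def2-SVP, in electronic energy, the SMD (solvation model based on density) continuum model of acetonitrile in place of the gas phase moves the barrier, counted from the separated molecules, by 1.0 kcal/mol: the two values count as about the same. Now switch the solvent and take the same two models. At B3LYP-D3(BJ)/def2-SVP, in electronic energy, a conductor-like polarizable continuum model of toluene in place of the gas phase moves the barrier, counted from the separated molecules, by 0.5 kcal/mol: the two values count as about the same. Lastly, at B3LYP-D3(BJ)/def2-SVP, in electronic energy, the SMD (solvation model based on density) continuum model of toluene in place of the gas phase lowers the barrier, counted from the separated molecules, by 1.2 kcal/mol.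

So where does the step lead? The path closes with a reaction energy that comes to -24.9 kcal/mol in electronic energy between the minima at the two ends of the path at B3LYP-D3(BJ)/def2-SVP in the gas phase. The calculation also gives a reaction energy that comes to -27.9 kcal/mol in electronic energy between the minima at the two ends of the path at ωB97M-V/def2-TZVP//B3LYP-D3(BJ)/def2-SVP in the gas phase. The step carries a reaction energy that comes to -31.0 kcal/mol in electronic energy between the separate, relaxed molecules of the two sides at ωB97M-V/def2-TZVP//B3LYP-D3(BJ)/def2-SVP in the gas phase. The blind forecast of -25.0 kcal/mol for the reaction energy in electronic energy between the separate, relaxed molecules of the two sides at ωB97M-V/def2-TZVP//B3LYP-D3(BJ)/def2-SVP in the gas phase turned out 6.0 kcal/mol too high.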